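`CC(C)(C)[CH:9]=[C:8]=O.CC(Cl)=[C:3]=[O:7]`

Bonds to make, C9-C3 and C8-O7, and none to break outright, in this drawing: `CC(C)(C)[CH:9]=[C:8]=O.CC(Cl)=[C:3]=[O:7]>>C/C(Cl)=[C:3]1/[C@H:9](C(C)(C)C)[C:8](=O)[O:7]1`. The step drawn here, read from left to right, is a [2+2] cycloaddition of two ketenes to a 4-alkylidene beta-lactone (the diketene type). The left side holds two separate ketene molecules. In one, C9 is the terminal carbon of the ketene unit and carries a tert-butyl group and a hydrogen, while C8 is its carbonyl carbon. In the other, C3 is the carbonyl carbon and O7 its oxygen, and the terminal carbon double-bonded to C3 carries a chlorine and a methyl group. The right side is a single molecule, built on a four-membered ring of C3, C9, C8 and O7. C9-C3 is a new bond, joining the tert-butyl-bearing carbon to the carbonyl carbon of the chlorine-containing ketene. C8-O7 is the second new bond, and it joins the carbonyl carbon of the tert-butyl ketene to the oxygen of its partner. C9-C8 drops to a single bond. C3-O7 drops to a single bond as well. O7 is now the ring oxygen of a lactone, with C8 as the lactone carbonyl carbon. The chlorine- and methyl-bearing carbon now stands outside the ring, double-bonded to C3, and that double bond is drawn as one definite isomer. C9 is a stereocentre on the right, drawn with one configuration. The geometries, the harmonic frequencies and the energies all come from one level, B3LYP-D3(BJ)/def2-SVP in the gas phase; throughout this class two molecules become one; for both reaction energies the reactant side's energy is taken off the product side's: a difference between the separate, relaxed molecules of the two sides; free energies are for ideal gases at 298.15 K, each species at 1 atm. This step has an electronic reaction energy of -39.6 kcal/mol; in free energy it stands at -21.4 kcal/mol: a correction of +18.2 kcal/mol. Two molecules end as one, so free motion has turned into vibration: the entropy term alone comes to +15.1 kcal/mol; the rest of the correction, +3.1 kcal/mol, is zero-point energy and thermal enthalpy. Taking every class together, over 22,021 computed steps in which two molecules become one, none larger than 28 non-hydrogen atoms, the corrections centre on a median of +18.1 kcal/mol, with four in five between +16.1 kcal/mol and +19.7 kcal/mol; where no class is known, add 18.1 kcal/mol to the electronic reaction energy and keep a margin of 2.0 kcal/mol. That count is mostly of cycloadditions, though, and a whole class of any kind can lie outside its margin, often at about 15 kcal/mol. +17.4 kcal/mol is the median correction of 134 counted steps of this one class; four in five of them lie from +16.9 kcal/mol to +18.1 kcal/mol; this step lies over that range. On a further step of the class the estimate of the reaction energy in free energy is its electronic reaction energy plus 17.4 kcal/mol, give or take 0.7 kcal/mol, as far as that range reaches from the median; it is the correction's spread that the margin measures: how accurate the reaction energy is at this level is another matter. Worked on this step, the rule by the count of molecules gives -21.5 kcal/mol; computed: -21.4 kcal/mol; 0.1 kcal/mol apart, inside the count's margin of 2.0 kcal/mol. The class's rule on this step: -39.6 kcal/mol plus 17.4 kcal/mol gives -22.2 kcal/mol, 0.8 kcal/mol from the computed -21.4 kcal/mol, outside the class's margin of 0.7 kcal/mol; here the coarser rule comes nearer.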